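The ring in which the bonds change holds five atoms at the saddle point of `C[CH:1]=[N+:4]=[N-:3].c1cc(C[C:6]#[CH:2])co1>>C[C@@H:1]1[N:4]=[N:3][CH:2]=[C:6]1Cc1ccoc1`: C1, N4, N3, C2 and C6. As drawn, from left to right, this step is a 1,3-dipolar cycloaddition of a diazo compound to an alkyne. In the diazo compound, C1 carries a methyl group and a hydrogen and is joined to N4, which in turn is joined to the terminal N3. In the alkyne, C2 is the terminal carbon with its hydrogen, and C6 carries the methylene group that leads to the furan ring. Two bonds form, C1-C6 and N3-C2, and they close a five-membered ring in the product. C1-N4 drops to a single bond, and C2-C6 drops from a triple to a double bond. The furan ring and its methylene group take part in neither new bond. The drawing tells which bonds change; it holds no energy. The saddle point and the minima on both sides were optimised at B3LYP-D3(BJ)/def2-SVP, and every other level here is a single point on those structures. How high is the barrier at the level of the geometry? What does a change of basis set do to that number, and what does a change of functional do? Unless the sentence names something else, read every energy as electronic energy at B3LYP-D3(BJ)/def2-SVP in the gas phase and every barrier as measured from the separated molecules.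

The shifts come first, and the basis set is the first change to take: from B3LYP-D3(BJ)/def2-SVP to B3LYP-D3(BJ)/def2-TZVP//B3LYP-D3(BJ)/def2-SVP the barrier, counted from the separated molecules, rises by 2.4 kcal/mol; both barriers are in electronic energy in the gas phase. Next comes a second functional on the original basis set: from B3LYP-D3(BJ)/def2-SVP to PBE0-D3(BJ)/def2-SVP//B3LYP-D3(BJ)/def2-SVP the barrier, counted from the separated molecules, moves by 0.7 kcal/mol: the two values count as about the same; both barriers are in electronic energy in the gas phase. A third functional on that basis set stands after it: from B3LYP-D3(BJ)/def2-SVP to ωB97X-D/def2-SVP//B3LYP-D3(BJ)/def2-SVP the barrier, counted from the separated molecules, rises by 2.8 kcal/mol; both barriers are in electronic energy in the gas phase. The last single point combines this third functional with the basis set of the opening change: from B3LYP-D3(BJ)/def2-SVP to ωB97X-D/def2-TZVP//B3LYP-D3(BJ)/def2-SVP the barrier, counted from the separated molecules, rises by 5.3 kcal/mol; both barriers are in electronic energy in the gas phase. Now the barriers themselves, in that order of levels. Level after level on the same structures (the saddle point and the minima on both sides, from B3LYP-D3(BJ)/def2-SVP), the barrier in electronic energy above the separated molecules in the gas phase reads 10.3 kcal/mol at B3LYP-D3(BJ)/def2-SVP, 12.7 kcal/mol at B3LYP-D3(BJ)/def2-TZVP, 9.6 kcal/mol at PBE0-D3(BJ)/def2-SVP, 13.1 kcal/mol at ωB97X-D/def2-SVP and 15.6 kcal/mol at ωB97X-D/def2-TZVP.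

What remains is the whole step, from the two reactants to the product, taken through the levels in the same order. The level of the geometry gives a -57.7 kcal/mol reaction energy in electronic energy between the separate, relaxed molecules of the two sides at B3LYP-D3(BJ)/def2-SVP in the gas phase. The change of basis set brings a -52.6 kcal/mol reaction energy in electronic energy between the separate, relaxed molecules of the two sides at B3LYP-D3(BJ)/def2-TZVP//B3LYP-D3(BJ)/def2-SVP in the gas phase. The second functional on the original basis set yields a -66.3 kcal/mol reaction energy in electronic energy between the separate, relaxed molecules of the two sides at PBE0-D3(BJ)/def2-SVP//B3LYP-D3(BJ)/def2-SVP in the gas phase. The third functional on that basis set gives a -63.7 kcal/mol reaction energy in electronic energy between the separate, relaxed molecules of the two sides at ωB97X-D/def2-SVP//B3LYP-D3(BJ)/def2-SVP in the gas phase. The closing single point, with the third functional on the other basis set, yields a -58.9 kcal/mol reaction energy in electronic energy between the separate, relaxed molecules of the two sides at ωB97X-D/def2-TZVP//B3LYP-D3(BJ)/def2-SVP in the gas phase.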